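Groups, read straight off the drawing: `CC(C)(C)/[C:3]([C:5](C)=[O:9])=[C:1](\C)[CH3:7]>>CC(C)(C)/[C:3](=[C:5](\C)[OH:9])[C:1](C)=[CH2:7]`. C3 carries a tert-butyl group, and C5, the carbonyl carbon, carries a methyl group. The step drawn here, read from left to right, is a [1,5] sigmatropic shift of hydrogen from a methyl group, cis to the carbonyl group, to the oxygen of an enone or enal, giving a dienol. The reactant, `C[C:5](=[O:9])[C:3](=[C:1](C)[CH3:7])C(C)(C)C`, is a tetrasubstituted enone with its alkene between C1 and C3 and its carbonyl between C5 and O9. The methyl group that gives up its hydrogen is C7, which sits on C1 and stands cis to C5 across the alkene, as drawn. C1 also bears another methyl group, cis to the tert-butyl group; H7 comes from C7 alone. The product, `[CH2:7]=[C:1](C)/[C:3](=[C:5](/C)[OH:9])C(C)(C)C`, is a dienol with a hydroxyl group on C5 and a methylene end at C7. The atoms C7, C1, C3, C5 and O9 form a chain of five, and H7 is bonded to one end of it on the left and to the other end on the right. New on the product side is H7-O9; gone is H7-C7. C7-C1 rises to a double bond, and so does C3-C5. C1-C3 drops to a single bond, and so does C5-O9. Across the new alkene between C3 and C5, O9 stands cis to C1, as drawn. Everything here is at B3LYP-D3(BJ)/def2-SVP in the gas phase, the geometries and harmonic frequencies too; in this class one molecule becomes another; for both reaction energies the reactant side's energy is taken off the product side's: a difference between the reactant and the product, each at its lowest located minimum. The electronic reaction energy of this step, 9.2 kcal/mol, becomes 9.9 kcal/mol with zero-point energy: the correction amounts to +0.7 kcal/mol. The correction is a change in zero-point energy, the energy that every vibration keeps even at absolute zero: no molecule is gained or lost here, so the correction reflects stiffer or softer vibrations, not more or fewer of them. Across all classes, over 14,077 computed steps in which one molecule becomes another (none larger than 26 non-hydrogen atoms), around a median of 0.0 kcal/mol, four in five of the corrections lie from -0.9 kcal/mol to +1.8 kcal/mol; so a step of no known class is estimated by its electronic reaction energy unchanged, with 1.8 kcal/mol as the margin. Within the class, over 153 counted steps, the correction has its median at +0.8 kcal/mol; +0.5 kcal/mol to +1.0 kcal/mol holds four of five; this step lies inside that range. The class's rule gives a further step's reaction energy with zero-point energy as its electronic reaction energy plus 0.8 kcal/mol, give or take 0.3 kcal/mol, that range's farthest reach from its median; both margins are on the correction between the two kinds of energy, neither on the level's own error. This step by the coarser rule: 9.2 kcal/mol unchanged, against 9.9 kcal/mol from the calculation, a gap of 0.7 kcal/mol, inside that rule's margin of 1.8 kcal/mol. Worked with the class's median, 9.2 kcal/mol plus 0.8 kcal/mol comes to 10.0 kcal/mol, 0.1 kcal/mol from the computed 9.9 kcal/mol, inside the class's margin of 0.3 kcal/mol; on this step the class's rule is the closer of the two.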